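`C=C/[CH:1]=[CH:3]\[CH:7]=[CH:4]/[CH2:2]C1CCC1>>C=C[CH2:1]/[CH:3]=[CH:7]\[CH:4]=[CH:2]\C1CCC1`

`C=C/[CH:1]=[CH:3]\[CH:7]=[CH:4]/[CH2:2]c1ccc(C)cc1>>C=C[CH2:1]/[CH:3]=[CH:7]\[CH:4]=[CH:2]\c1ccc(C)cc1`

Read from left to right, both reactions drawn here are of one class: each is a [1,5]-sigmatropic hydrogen shift.

Both reactions share one reacting framework: an open chain of seven carbons with three double bonds alternating with single bonds. One end of the chain is an unlabelled vinyl group; the other is the saturated carbon C2. Reading along the chain from the vinyl group, the labelled carbons are C1, C3, C7, C4 and C2. As drawn, the double bonds C3-C1 and C4-C7 are both cis. In each reaction the H2-C2 bond breaks and the H2-C1 bond forms, which carries H2 from one end of this labelled stretch to the other. C2-C4 rises to a double bond, and C7-C3 rises to a double bond. C4-C7 drops to a single bond, and C3-C1 drops to a single bond.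

The one group that is changed stands directly on C2, the atom that loses H2. In the cyclobutyl member it is a saturated ring of four carbons, joined through one ring carbon. In the 4-methylphenyl member it is a benzene ring with a methyl group opposite the point of attachment. In each product C1 is a saturated carbon bearing the vinyl group and the former H2. The new diene runs from C3 to C2, cis at C3-C7 and trans at C2-C4, and the group stands at its end, on C2.

One set of geometries, from B3LYP-D3(BJ)/def2-SVP, serves both levels; no lower barrier is named where the two lie within 1.0 kcal/mol; every barrier below is an electronic energy in the gas phase; either member's barrier starts from the reactant at its lowest located minimum.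

For the cyclobutyl member the barrier at B3LYP-D3(BJ)/def2-SVP is 39.7 kcal/mol, for the 4-methylphenyl member it is 35.9 kcal/mol; the 4-methylphenyl member's is the lower by 3.8 kcal/mol.

The cyclobutyl member's barrier stands at 41.9 kcal/mol and the 4-methylphenyl member's at 39.0 kcal/mol at ωB97M-V/def2-TZVP; between the two lies a gap of 2.9 kcal/mol, the 4-methylphenyl member being the lower.

The barriers move by +2.2 kcal/mol for the cyclobutyl member and by +3.1 kcal/mol for the 4-methylphenyl member between B3LYP-D3(BJ)/def2-SVP and ωB97M-V/def2-TZVP; the gap between the two, counted as the 4-methylphenyl member's barrier less the cyclobutyl member's, changes from -3.8 kcal/mol to -2.9 kcal/mol, by 0.9 kcal/mol.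

Across 243 counted pairs of 139 reactions in this class, a gap moves by 0.6 kcal/mol in the median where a barrier moves by 2.5 kcal/mol (sizes alone), and by 1.0 kcal/mol or less in eight pairs of ten; of the 113 pairs with a called gap at B3LYP-D3(BJ)/def2-SVP the order is the same at ωB97M-V/def2-TZVP for 89, the other way round for none and too close to call for 24; this pair is among those counted.

Turning to a further pair of the class, the estimate of the gap at ωB97M-V/def2-TZVP is the gap at B3LYP-D3(BJ)/def2-SVP, to within 1.0 kcal/mol in eight cases of ten; the barriers themselves move at least twice as far: 2.5 kcal/mol in the median against 0.6 kcal/mol; these numbers are on the change of level alone, not on how true either level is.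

This pair's gap moves by 0.9 kcal/mol, within the allowance of 1.0 kcal/mol; the order of the two holds, with the 4-methylphenyl member the lower at B3LYP-D3(BJ)/def2-SVP as at ωB97M-V/def2-TZVP.

How often such an estimate holds was counted on some computed cases of the class; for further cases it may hold less often.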